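Read as drawn, the reaction `CC(C)O[C:9](=[O:6])[CH:1]=[C:8]=[O:5].C[C:4]#[CH:7]>>CC(C)O[c:9]1[o:6][cH:7][c:4](C)[c:8](=[O:5])[cH:1]1` places its groups at a few marked atoms. C9 bears an isopropoxy group and a doubly bonded oxygen, O6, and it stands as the carbonyl carbon of an isopropyl ester. C1 bears one hydrogen and lies between C9 and C8. C8 bears O5 through a double bond and is joined to C1 through a second double bond: these three atoms are the ketene unit of `CC(C)OC(=O)C=C=O`. In the other partner, `[CH:7]#[C:4]C`, C4 bears a methyl group, C7 bears one hydrogen, and a triple bond joins the two. The step drawn here, read from left to right, is a [4+2] cycloaddition of an alpha-oxoketene with an alkyne to a 4H-pyran-4-one.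

Two bonds form in the same step. O6-C7 is a new bond between the carbonyl oxygen of the ester and the alkyne carbon that bears hydrogen. C8-C4 is a new bond between the ketene carbon that bears O5 and the alkyne carbon that bears the methyl group. The alkyne's two ends differ as drawn, and the labels fix which end goes where: the methyl end meets C8, the hydrogen end meets O6. No drawn bond breaks. The remaining changes run around the same six atoms. O6-C9 drops to a single bond, and C1-C8 drops to a single bond. C9-C1 rises to a double bond. C7-C4 drops to a double bond.

In `C[c:4]1[cH:7][o:6][c:9](OC(C)C)[cH:1][c:8]1=[O:5]` the atoms C9, O6, C7, C4, C8 and C1 make up a six-membered ring with O6 as its one oxygen. O5 stands outside that ring on C8, as the carbonyl oxygen of the product. The isopropoxy group stays on C9, now a ring carbon between O6 and C1. The methyl group stays on C4, between C7 and C8. C7 keeps its hydrogen and lies between O6 and C4, and C1 keeps its hydrogen between C9 and C8.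

How far a bond has come means the share that it has made of its change in Wiberg bond order between the path's two ends; energies are electronic, at B3LYP-D3(BJ)/def2-SVP, in the gas phase, counted from the complex of the two partners. The barrier comes to 23.2 kcal/mol, the reaction energy to -43.3 kcal/mol. At the saddle point O6-C7 measures 2.20 Å (bond order 0.18) and C8-C4 measures 2.13 Å (bond order 0.32). 24%: so far, on the mean, the two forming bonds have come at the saddle point; over 102 steps of the class, computed alike, the median is 24%, and the middle eight tenths run from 15% to 27%: this step lies inside that span. Of these steps the half with a reaction energy of -58.8 kcal/mol or under has its saddle points at a median of 21%, the other half at 26%: in this class the bonds have come less far at the saddle points of the more downhill steps; this step is of the less downhill half. Over 116 classes computed alike the classes' saddle points lie at a median of 27% in the most downhill third of the classes, by their median reaction energies (-107.7 kcal/mol to -31.9 kcal/mol), of 40% in the middle third and of 51% in the third at the uphill end (-6.0 kcal/mol to +37.8 kcal/mol); this step's class, at -58.8 kcal/mol, stands in the first third; for related steps textbooks know this direction, the more downhill the earlier the saddle point, as the Hammond postulate. Over the steps of this step's class the bond in O6-C7's place is the further along at the saddle point in 0 of every 100, the one in C8-C4's place in 81; in 19 the two are level or no call can be made; for this step no call can be made. In this step's class the bonds have come within 9 points of the class's median in eight of ten or more of the steps: so much to allow for on a next step of the class; less far the more downhill that next step is. On the same geometries the more reliable ωB97M-V/def2-TZVP gives this step a barrier of 30.4 kcal/mol and a reaction energy of -38.1 kcal/mol. At ωB97M-V/def2-TZVP the median reaction energy for this step's class would be about -55 kcal/mol in place of -58.8 kcal/mol.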